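`FC(F)(F)c1cccc([C:6]#[N+:3][O-:7])c1.C[C:9](F)=[CH2:8]`

Five atoms make up the ring in which the bonds change at the saddle point: C6, N3 and O7 of the nitrile oxide `[O-:7][N+:3]#[C:6]c1cccc(C(F)(F)F)c1`, and C8 and C9 of the alkene `[CH2:8]=[C:9](C)F`. The step drawn here, read from left to right, is a 1,3-dipolar cycloaddition of a nitrile oxide to an alkene.

What can be read off the structures? C6 bears an aryl ring with a trifluoromethyl group in the meta position. C9 bears fluorine and a methyl group, and C8 is the methylene end of the alkene. Two new bonds form: C6-C8 closes one side of the ring and O7-C9 closes the other. C8-C9 drops to a single bond, and C6-N3, a triple bond as drawn, is a double bond in the product `C[C@]1(F)CC(c2cccc(C(F)(F)F)c2)=NO1`.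

Where do the structures of the calculation come from? The saddle point and the minima on both sides were optimised at B3LYP-D3(BJ)/def2-SVP in the gas phase. Every other level met here is a single point on those geometries.

How high is the barrier, and what number does each level give for it? Energies are given in electronic energy at B3LYP-D3(BJ)/def2-SVP in the gas phase, unless something else is named, and a barrier is counted from the separated molecules. For the geometry's own level, the calculation gives a barrier in electronic energy above the separated molecules at B3LYP-D3(BJ)/def2-SVP in the gas phase that comes to 9.1 kcal/mol.

What do the other levels give? Two of them keep the basis set of the optimisation. The first of these brings a barrier in electronic energy above the separated molecules at B3LYP/def2-SVP//B3LYP-D3(BJ)/def2-SVP in the gas phase that comes to 15.4 kcal/mol. The second brings a barrier in electronic energy above the separated molecules at PBE0-D3(BJ)/def2-SVP//B3LYP-D3(BJ)/def2-SVP in the gas phase that comes to 9.6 kcal/mol. Two further levels change the basis set. One of them yields a barrier in electronic energy above the separated molecules at B3LYP-D3(BJ)/6-31G(d)//B3LYP-D3(BJ)/def2-SVP in the gas phase that comes to 7.7 kcal/mol. The other yields a barrier in electronic energy above the separated molecules at M06-2X/6-31G(d)//B3LYP-D3(BJ)/def2-SVP in the gas phase that comes to 12.8 kcal/mol.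

What energy lies between the two sides of the step? The geometry's own level puts a reaction energy of -51.7 kcal/mol in electronic energy between the separate, relaxed molecules of the two sides at B3LYP-D3(BJ)/def2-SVP in the gas phase on the step. Next comes a reaction energy of -45.6 kcal/mol in electronic energy between the separate, relaxed molecules of the two sides at B3LYP/def2-SVP//B3LYP-D3(BJ)/def2-SVP in the gas phase. Then stands a reaction energy of -58.2 kcal/mol in electronic energy between the separate, relaxed molecules of the two sides at PBE0-D3(BJ)/def2-SVP//B3LYP-D3(BJ)/def2-SVP in the gas phase. The levels with the changed basis set give a reaction energy of -54.9 kcal/mol in electronic energy between the separate, relaxed molecules of the two sides at B3LYP-D3(BJ)/6-31G(d)//B3LYP-D3(BJ)/def2-SVP in the gas phase. Beside it stands a reaction energy of -61.9 kcal/mol in electronic energy between the separate, relaxed molecules of the two sides at M06-2X/6-31G(d)//B3LYP-D3(BJ)/def2-SVP in the gas phase.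

What is the shift in the barrier for each level, set against the level of the optimisation? In the first case, going from B3LYP-D3(BJ)/def2-SVP to B3LYP/def2-SVP//B3LYP-D3(BJ)/def2-SVP, in electronic energy in the gas phase, raises the barrier, counted from the separated molecules, by 6.3 kcal/mol. In the second, going from B3LYP-D3(BJ)/def2-SVP to PBE0-D3(BJ)/def2-SVP//B3LYP-D3(BJ)/def2-SVP, in electronic energy in the gas phase, moves the barrier, counted from the separated molecules, by 0.5 kcal/mol, which counts as about the same. With the basis set changed, going from B3LYP-D3(BJ)/def2-SVP to B3LYP-D3(BJ)/6-31G(d)//B3LYP-D3(BJ)/def2-SVP, in electronic energy in the gas phase, lowers the barrier, counted from the separated molecules, by 1.3 kcal/mol. Finally, going from B3LYP-D3(BJ)/def2-SVP to M06-2X/6-31G(d)//B3LYP-D3(BJ)/def2-SVP, in electronic energy in the gas phase, raises the barrier, counted from the separated molecules, by 3.7 kcal/mol.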